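`O=C(c1ccc[n:9][c:6]1[N:4]=[N+:1]=[N-:8])C(F)(F)F>>O=C(c1ccc[n:9]2[n:8][n:1][n:4][c:6]12)C(F)(F)F`

`CCc1ccc[n:9][c:6]1[N:4]=[N+:1]=[N-:8]>>CCc1ccc[n:9]2[c:6]1[n:4][n:1][n:8]2`

Read from left to right, both reactions drawn here are of one class: each is an azide-tetrazole ring closure.

Same core in both: a six-membered pyridine ring with N9 as its nitrogen and C6 as the ring carbon beside it. C6 carries an azide chain. N4 is bonded to C6, N1 is the central nitrogen with the formal plus charge, and N8 is the terminal nitrogen with the formal minus charge. Same event in both, too: the chain end bonds to the ring nitrogen, so N9-N8 forms. That is the one new bond as drawn, and nothing breaks. C6-N4 gains double-bond character. The new ring has five atoms: C6, N4, N1, N8 and N9. C6 and N9 end up shared between the two rings.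

What differs is the substituent on the ring carbon on the other side of C6. In the trifluoroacetyl member, that carbon carries a trifluoroacetyl group: a carbonyl carbon bonded to the ring, with a double-bonded oxygen and a trifluoromethyl group. In the ethyl member, the same carbon carries an ethyl group, attached through its methylene carbon. Either way, the group sits next to C6, on a ring carbon that gains no bond and loses none. The other three ring carbons carry hydrogen in both.

Products: the trifluoroacetyl member gives a tetrazole ring fused to the pyridine ring, with the trifluoroacetyl group still in place. The ethyl member gives the same fused skeleton, with its ethyl group in that position. Both products are drawn neutral, with no formal charges.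

Which barrier is the lower is said only for gaps over 1.0 kcal/mol; the two barriers have the same kind of zero: the reactant at its lowest located minimum; the kind of energy and the level stay the same throughout: electronic energy, at B3LYP-D3(BJ)/def2-SVP; the geometries come from the gas phase for both media.

The trifluoroacetyl member comes to a barrier of 20.7 kcal/mol in the gas phase, the ethyl member to one of 19.5 kcal/mol: the ethyl member has the lower barrier, by 1.2 kcal/mol.

In a conductor-like polarizable continuum model of acetonitrile the barrier is 19.2 kcal/mol for the trifluoroacetyl member and 18.5 kcal/mol for the ethyl member: 0.7 kcal/mol apart, and so too close to call.

Between the gas phase and the conductor-like model of acetonitrile the two barriers move by -1.5 kcal/mol (the trifluoroacetyl member) and -1.0 kcal/mol (the ethyl member): the gap (the ethyl member's barrier less the trifluoroacetyl member's) goes from -1.2 kcal/mol to -0.7 kcal/mol and so moves by 0.5 kcal/mol.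

For the 424 pairs counted in this class, which 368 reactions make up, 1.0 kcal/mol is the median size of a barrier's move and 0.3 kcal/mol that of a gap's; eight of ten gaps move by 0.5 kcal/mol or less; among the 82 pairs with a called gap in the gas phase the order is the same in the conductor-like model of acetonitrile for 59, the other way round for none and too close to call for 23; this pair is among those counted.

For a further pair of this class, the gap in the gas phase stands for the gap in the conductor-like model of acetonitrile, give or take 0.5 kcal/mol in eight cases of ten; a barrier by itself moves by 1.0 kcal/mol in the median, at least twice as far as a gap (0.3 kcal/mol); none of these numbers says how accurate the continuum model is.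

Worked on this pair: a move of 0.5 kcal/mol, within the allowance of 0.5 kcal/mol; the ethyl member has the lower barrier in the gas phase; in the conductor-like model of acetonitrile the two are too close to call.

How often such an estimate holds was counted on some computed cases of the class; for further cases it may hold less often.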